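Which bonds have to be made and broken in `CC[C:9](C)=[C:8]=O.FC(F)[CH:1]=[O:7]>>CC[C@@:9]1(C)[C:8](=O)[O:7][C@@H:1]1C(F)F`, named by their atom labels? As drawn, from left to right, this step is a [2+2] cycloaddition of a ketene with a carbonyl compound to a beta-lactone. Two bonds form: C9-C1 and C8-O7. Does anything break outright? As drawn, nothing does. C9-C8 drops to a single bond, and C1-O7 drops to a single bond, each starting out as a double bond.

Now look at what carries those atoms. On the left stands the ketene `CC[C:9](C)=[C:8]=O`. Its chain of double bonds runs from C9 through C8 to an oxygen that has no label, and that oxygen stays drawn as a carbonyl oxygen on C8. C9 is the substituted end: it bears an ethyl group and a methyl group and has no hydrogen. C8 bears nothing beyond C9 and that oxygen. The other molecule is the aldehyde `[O:7]=[CH:1]C(F)F`. C1 bears one hydrogen and a difluoromethyl group, and O7 is the carbonyl oxygen, bonded to C1 alone.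

Which end pairs with which? Carbon meets carbon at C9 and C1, and carbon meets oxygen at C8 and O7.

What is new in `CC[C@@:9]1(C)[C:8](=O)[O:7][C@@H:1]1C(F)F`? A four-membered ring of C9, C8, O7 and C1. C9 now has four carbon neighbours, and C1 bears its hydrogen, its difluoromethyl group, O7 and C9. C8 has become the carbonyl carbon of a cyclic ester. C9 and C1 are both stereocentres, each drawn with a definite configuration.

On geometries from B3LYP-D3(BJ)/def2-SVP throughout: electronic energies in the gas phase, with barriers from the separated molecules. Between M06-2X/def2-TZVP and ωB97M-V/def2-TZVP this step's barrier moves by -1.4 kcal/mol: from 22.1 kcal/mol to 20.7 kcal/mol. In its class, 357 steps computed alike, the same change comes to -0.9 kcal/mol in the median and to between -1.3 kcal/mol and 0.0 kcal/mol in eight of ten: this step lies under the lower end of that span. The barrier at M06-2X/def2-TZVP with the class's median added came within 0.9 kcal/mol of the barrier at ωB97M-V/def2-TZVP in eight of ten or more of these steps: allow for as much on a next step of the class. On this step itself 22.1 kcal/mol with the median added gives 21.2 kcal/mol, 0.5 kcal/mol from the 20.7 kcal/mol at ωB97M-V/def2-TZVP: within that allowance.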